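`c1[c:5]([F:2])[c:6](-[c:1]2[c:3]3[cH:10]cc(n(-c4c(cccc4Cl)Cl)c3cc[n+:4]2[O-:9])=O)[cH:7]cc1F`

The part that moves is the fluorine-bearing benzene ring on C1, which turns about C1-C6 as a single unit while the fused ring system stays in place.

`c1[c:5]([F:2])[c:6](-[c:1]2[c:3]3[cH:10]cc(n(-c4c(cccc4Cl)Cl)c3cc[n+:4]2[O-:9])=O)[cH:7]cc1F`

The task is to read a barrier for that turn from the drawing alone and then to test the estimate against a calculation. The source of both energies and geometries is OrbMol v2, a neural network potential. The fused system consists of two six-membered rings, and a second aryl ring, carrying chlorine on both positions beside its point of attachment, sits on the nitrogen of the ring that holds the carbonyl group. The step is a biaryl-type turn through the plane. Around C1-C6, N4 bears an N-oxide oxygen, C3 belongs to a fused ring, C7 bears a hydrogen and C5 bears a fluorine. In the flat form C3 lines up with C7, and N4 with C5. A second flat form, C3 beside C5, was left out.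

The forecaster began at C1 and judged it a very crowded position, with N4 and its oxide oxygen on one flank and C3 on the other, where the neighbouring ring pushed H10 towards the moving ring. Conjugation between the rings seemed weak against these clashes, and the forecaster therefore stood the ring well out of plane at the start. Attraction between H7 and O9 might tilt it slightly away from perpendicular, the forecaster reasoned, but H10 would keep the twist large. In the flat form under study, H7 had to press against H10, much as in a phenyl group on the alpha position of naphthalene, while F2 faced O9, and crowding and lone-pair repulsion between these electron-rich atoms added together. The forecaster rated this the worse of the flat arrangements. Bending at C1, stretching of the exocyclic bond and puckering of both rings were expected to soften the peak, and the remote dichlorophenyl group was given little weight.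

The calculation now tests that reasoning. The potential was trained to match ωB97M-V with def2-TZVPD. The energies come first. Barriers start from the starting minimum, as gas-phase electronic energy. The computation shows a barrier of 27.5 kcal/mol. A single starting conformer stands behind the barrier. On the barrier the forecaster gave 20.0 kcal/mol, which is 7.5 kcal/mol too low. End minus start is 0.0 kcal/mol, too little to call one the lower.

The geometry along the path completes the answer. The twist about C1-C6 is about 70° at the outset, 5° at the top and about 70° at the finish. On the twist at the start the forecaster gave 68°, which is about 2° too narrow. The torsion angle C3-C1-C6-C5 measures 176° at the top. The angle C3-C1-C6 is 123° at the outset, 124° at the top and 123° at the finish. C1-C6 runs from 1.48 Å at the outset to 1.49 Å at the top and to 1.48 Å at the finish. Where C3 passes C7, the nearest approach is H10···H7 at 1.93 Å. At the top, where N4 meets C5, O9···F2 is down to 2.38 Å.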